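The bonds to be broken in `C[Si](C)(C)C[C:5]1=[C:4](C(F)(F)F)[CH2:2][C:8](=[O:3])[CH2:9]1>>C[Si](C)(C)C[C:5]([C:4](C(F)(F)F)=[CH2:2])=[CH2:9].[C-:8]#[O+:3]` are C2-C8 and C9-C8, and the bonds to be made are the double bonds C2-C4 and C5-C9. The step drawn here, read from left to right, is a cheletropic loss of carbon monoxide from a cyclic ketone to a diene. The reactant is a neutral five-membered carbocycle, read around the ring as C8, C2, C4, C5, C9 and back to C8. C8 is the ketone carbon, double-bonded to O3, and it is the one ring atom that leaves. Its two ring neighbours, C2 and C9, are methylene carbons, each with two hydrogens. The ring double bond joins C4 and C5, the two ring atoms opposite C8, and neither of these bears hydrogen. C4 carries a trifluoromethyl group. C5 carries a trimethylsilylmethyl group: a methylene carbon joined to a silicon atom with three methyl groups. The bonds within both groups stay as drawn throughout the step. One molecule gives two. With C2-C8 and C9-C8 broken, C8 and O3 depart as carbon monoxide: C8-O3, a double bond in the ketone, is a triple bond in that product, which has a negative formal charge on C8 and a positive formal charge on O3. The other product is an open chain. C2-C4 rises to a double bond, C5-C9 rises to a double bond, and C4-C5 drops to a single bond, so C2 and C9 are now the terminal methylene carbons of a diene. Counted from the reactant at its lowest located minimum: electronic energies, gas phase, geometries from B3LYP-D3(BJ)/def2-SVP throughout. At B3LYP-D3(BJ)/def2-SVP this step's barrier is 56.4 kcal/mol, at B3LYP-D3(BJ)/def2-TZVP 52.8 kcal/mol: a move by -3.6 kcal/mol. Over 378 steps of the class, computed alike, that change has a median of -3.5 kcal/mol; its middle eight tenths run from -4.0 kcal/mol to -2.7 kcal/mol: this step lies inside that span. What to allow for on a next step of this class computed alike: 0.8 kcal/mol around the barrier at B3LYP-D3(BJ)/def2-SVP with the class's median added, as in eight of ten or more of these steps. For this step the sum is 52.9 kcal/mol and the barrier at B3LYP-D3(BJ)/def2-TZVP 52.8 kcal/mol: 0.1 kcal/mol apart, within the allowance.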